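The bonds to make and break are all in the labels of `O=C(C(F)(F)F)[C@H:8]1[CH:7]=[CH:3][CH2:9][C:1](=O)[O:2]1>>O=[C:1]=[O:2].O=C(C(F)(F)F)/[CH:8]=[CH:7]\[CH:3]=[CH2:9]`. You have two bonds to break, C9-C1 and C8-O2. And which bonds have to be made? None between atoms that start apart: every other change sits in a bond that is already there.

Read the reactant, `O=[C:1]1[CH2:9][CH:3]=[CH:7][C@H:8](C(=O)C(F)(F)F)[O:2]1`, as a ring. It has six ring atoms: O2, C1, C9, C3, C7 and C8. C1 carries the carbonyl oxygen, so the ring is a lactone, and O2 joins C1 to C8. C8 bears a hydrogen and the trifluoroacetyl group. C3 and C7 share the ring's double bond, and C9 is the methylene carbon between C3 and C1.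

What happens when C9-C1 and C8-O2 break? C1 leaves the ring with O2 and its carbonyl oxygen. O2-C1 rises to a double bond, and that unit is carbon dioxide, `O=C=O`. What remains is a chain of four carbons, C8, C7, C3 and C9. C9-C3 rises to a double bond, C7-C8 rises to a double bond, and C3-C7 drops to a single bond. That chain, with its trifluoroacetyl group on C8 and a methylene end at C9, is the diene `C=C/C=C\C(=O)C(F)(F)F`.

Check your atoms: the seven carbons of the reactant reappear as one in carbon dioxide and six in the diene. The trifluoroacetyl group stands on neither list of changes, and its bonds stay as drawn. All six changes belong to this one step. What shape does the saddle point take? At the transition state the trifluoroacetyl carbonyl group is s-cis to the forming C7-C8 double bond in the calculation. And how high is the barrier to all of this?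

Energies are electronic, at B3LYP-D3(BJ)/def2-SVP; the barrier is counted from the minimum at the reactant end of the path; each number in a solvent rests on single points at the gas-phase geometries and is set against the gas phase; 0.5 kcal/mol or less counts as about the same. The calculation finds a barrier of 41.7 kcal/mol in the gas phase for the step. With the conductor-like model, acetonitrile lowers the barrier by 2.2 kcal/mol; toluene lowers it by 1.0 kcal/mol. With SMD, acetonitrile lowers the barrier by 1.9 kcal/mol; toluene lowers it by 0.6 kcal/mol. For each solvent the two continuum models, the conductor-like one and SMD, give barriers within 0.5 kcal/mol of each other. By charge is meant the IAO charge. The labelled atoms are the six ring atoms of the reactant as drawn, with C1 the carbonyl carbon, O2 the ring oxygen, C8 the carbon bearing the trifluoroacetyl group, C7 and C3 the alkene carbons and C9 the methylene carbon, and at them C9-C1 and C8-O2 break, C9-C3, C7-C8 and O2-C1 rise to double bonds, and C3-C7 drops to a single bond. At the transition state the labelled atoms bear about as much charge, signs aside, as at the reactant end of the path. Take 100 steps computed alike whose labelled atoms bear about as much charge, signs aside, at the transition state: acetonitrile in the conductor-like model lowers the barrier in 48 of them, leaves it about the same in 35 and raises it in 17; this step is among the 48 with the lower barrier; in SMD acetonitrile lowers this step's barrier. This step's gas-phase barrier is better taken from ωB97M-V/def2-TZVP, which on the same geometries gives 49.9 kcal/mol.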